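Which bonds have to be made and broken in `CC(C)(C)[C:3]([CH:7]=[CH2:1])=[CH2:9].N#C[C:4]#[C:5]C#N>>CC(C)(C)[C:3]1=[CH:7][CH2:1][C:4](C#N)=[C:5](C#N)[CH2:9]1`?

As drawn, from left to right, this step is a Diels-Alder reaction with an alkyne as the dienophile.

Two bonds have to be made, C1-C4 and C9-C5, and each of them is new on the product side. No pair of atoms comes apart entirely; what goes is multiple bonding. Let us take the left side of the arrow molecule by molecule. The diene is a chain of four carbons, C1, C7, C3 and C9, with the double bonds C1-C7 and C3-C9 joined through the single bond C7-C3. C1 and C9 are its two methylene ends, C7 carries one hydrogen, and C3 carries a tert-butyl group. The alkyne is the two-carbon unit C4 and C5, joined by a triple bond, and each of these carbons carries a cyano group. On the right side stands one molecule, a six-membered ring that runs C1, C4, C5, C9, C3, C7. In it C1-C7 drops to a single bond, C3-C9 drops to a single bond, C7-C3 rises to a double bond, and C4-C5 drops to a double bond. The tert-butyl group now stands on a carbon of one ring double bond, and the two cyano groups stand on the carbons of the other. C1 and C9 are the methylene carbons that link these two double bonds.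

All energies are electronic energies in the gas phase; the geometries come from B3LYP-D3(BJ)/def2-SVP and stay the same at both levels; reaction energies are differences between the separate, relaxed molecules of the two sides. From B3LYP-D3(BJ)/def2-SVP to B3LYP-D3(BJ)/def2-TZVP this step's reaction energy goes from -71.3 kcal/mol to -65.8 kcal/mol: a shift of +5.5 kcal/mol. Within the class, over 121 counted steps, the same change of level shifts the reaction energy by +5.7 kcal/mol in the median, by +4.9 kcal/mol to +8.3 kcal/mol in eight of ten; this step, one of those counted, lies inside that span. For a further step in this class, the class's rule gives that step's reaction energy at B3LYP-D3(BJ)/def2-TZVP as the one at B3LYP-D3(BJ)/def2-SVP plus 5.7 kcal/mol; 2.6 kcal/mol is the margin, as far as that span reaches from the median; such a margin covers the move from one level to the other and says nothing of the error left at the second. Applied to this step, the rule turns -71.3 kcal/mol into -65.6 kcal/mol (plus 5.7 kcal/mol), against -65.8 kcal/mol at B3LYP-D3(BJ)/def2-TZVP; the difference, 0.2 kcal/mol, is inside the margin.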